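In `C/[N+:6]([O-:2])=[CH:3]/c1ccc(F)cc1.C/[CH:5]=[CH:4]\C=O>>C[N:6]1[O:2][C@H:4](C=O)[C@H:5](C)[C@H:3]1c1ccc(F)cc1`, a para-fluorophenyl ring sits on C3, which is double-bonded to N6. N6 also carries a methyl group and O2, and it bears the positive formal charge while O2 bears the negative one. On the other molecule, C5 carries a methyl group and C4 a formyl group, and these two carbons share a double bond.

The step drawn here, read from left to right, is a 1,3-dipolar cycloaddition of a nitrone to an alkene.

C3-C5 and O2-C4 are the two new bonds, so a ring of five atoms closes through N6, O2, C4, C5 and C3. C3-N6 drops to a single bond, and C5-C4 drops to a single bond.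

What shape does the saddle point of this step take? The saddle point and the minima on both sides were optimised at B3LYP-D3(BJ)/def2-SVP. At that saddle point the reacting atoms form a ring of five atoms, and the arrangement is endo, with the formyl group s-cis to the reacting C5-C4 double bond. Two further levels, M06-2X/6-311+G(d,p) and M06-2X/6-31G(d), are single points on those geometries. How high is the barrier at each of the three levels, and how far apart do the numbers stand?

The setting, unless another is named: electronic energy, B3LYP-D3(BJ)/def2-SVP, the gas phase, with a barrier measured from the separated molecules. The calculation on the optimised structures gives a 9.1 kcal/mol barrier above the separated molecules, in electronic energy at B3LYP-D3(BJ)/def2-SVP in the gas phase. The first single-point level brings a 12.8 kcal/mol barrier above the separated molecules, in electronic energy at M06-2X/6-311+G(d,p)//B3LYP-D3(BJ)/def2-SVP in the gas phase. The second brings a 9.9 kcal/mol barrier above the separated molecules, in electronic energy at M06-2X/6-31G(d)//B3LYP-D3(BJ)/def2-SVP in the gas phase.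

Now the reaction energies. The geometry's own level has a -20.9 kcal/mol reaction energy between the separate, relaxed molecules of the two sides, in electronic energy at B3LYP-D3(BJ)/def2-SVP in the gas phase. The first single-point level has a -29.4 kcal/mol reaction energy between the separate, relaxed molecules of the two sides, in electronic energy at M06-2X/6-311+G(d,p)//B3LYP-D3(BJ)/def2-SVP in the gas phase. The second has a -33.3 kcal/mol reaction energy between the separate, relaxed molecules of the two sides, in electronic energy at M06-2X/6-31G(d)//B3LYP-D3(BJ)/def2-SVP in the gas phase.

How far does each single-point barrier stand from the one at the geometry's own level? For the first of the two, going from B3LYP-D3(BJ)/def2-SVP to M06-2X/6-311+G(d,p)//B3LYP-D3(BJ)/def2-SVP, in electronic energy in the gas phase, raises the barrier, counted from the separated molecules, by 3.7 kcal/mol. For the second, going from B3LYP-D3(BJ)/def2-SVP to M06-2X/6-31G(d)//B3LYP-D3(BJ)/def2-SVP, in electronic energy in the gas phase, moves the barrier, counted from the separated molecules, by 0.8 kcal/mol: the two values count as about the same.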